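What bonds change between the two sides of `Fc1ccc([C:5]#[N+:2][O-:3])cc1.C1CC1[C:4]#[CH:1]>>Fc1ccc(-[c:5]2[n:2][o:3][c:4](C3CC3)[cH:1]2)cc1`, and what reaction energy does the calculation give for the step?

C5-C1 and O3-C4 are the two bonds to be made, and no pair of bonded atoms comes apart as drawn.

The step drawn here, read from left to right, is a 1,3-dipolar cycloaddition of a nitrile oxide to an alkyne.

The left side holds two molecules. The first is para-fluorobenzonitrile oxide, with C5 triple-bonded to N2 and a single bond from N2 to O3; N2 carries a positive formal charge and O3 a negative one. C5 bears the para-fluorophenyl group. The second molecule is ethynylcyclopropane, a terminal alkyne with a triple bond between C4 and C1. C4 bears the cyclopropyl group, and C1 is the alkyne end with its hydrogen. The right side holds one molecule, an isoxazole, whose five-membered ring has its nitrogen and oxygen side by side and carries no formal charges. The new bond C5-C1 joins the nitrile oxide carbon to the hydrogen-bearing end of the alkyne. The new bond O3-C4 joins the oxygen to the alkyne carbon with the cyclopropyl group, which places the para-fluorophenyl and cyclopropyl groups on the two ring carbons C5 and C4, with C1 between them. In a Kekulé drawing of the product, C5-N2 and C1-C4 each stand as double bonds where the reactants have triple bonds.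

Geometries, harmonic frequencies and energies are all computed at B3LYP-D3(BJ)/def2-SVP in the gas phase; a reaction energy here is the product side's energy less the reactant side's, taken between the separate, relaxed molecules of the two sides; in this class two molecules become one. A correction of +4.7 kcal/mol leads from this step's reaction energy of -83.4 kcal/mol in electronic energy to -78.7 kcal/mol with zero-point energy. The correction is a change in zero-point energy, the energy that every vibration keeps even at absolute zero: where two molecules join, part of their translation and rotation turns into new vibrations, which add to the product side's zero-point energy. For the 22,029 computed steps of whatever class in which two molecules become one, the largest with 28 non-hydrogen atoms, the correction has a median of +4.5 kcal/mol, and four in five lie between +3.4 kcal/mol and +5.6 kcal/mol; where no class is known, add 4.5 kcal/mol to the electronic reaction energy and keep a margin of 1.1 kcal/mol. That margin comes from the classes counted, most of them cycloadditions, and holds less often outside them. Counting this class alone, 231 steps give a median correction of +4.7 kcal/mol, four in five between +3.9 kcal/mol and +5.1 kcal/mol; the step told here stands inside that range. The reaction energy with zero-point energy of a further step of this class is estimated by its electronic reaction energy plus 4.7 kcal/mol, the margin being 0.8 kcal/mol (how far that range reaches from its median); such a margin covers the correction alone and says nothing of how accurate either reaction energy is. The coarser rule, worked on this step, gives -78.9 kcal/mol where the calculation has -78.7 kcal/mol: 0.2 kcal/mol apart, inside the coarser rule's margin of 1.1 kcal/mol. The class's rule on this step: -83.4 kcal/mol plus 4.7 kcal/mol gives -78.7 kcal/mol, which is the computed value to the tenth; on this step the class's rule is the closer of the two.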